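`[cH:6]1[cH:11][n:3][n:1][cH:5][n:4]1.CC(C)(C)[CH:9]=[CH2:2]>>CC(C)(C)[C@H:9]1[C@@H:5]2[N:1]=[N:3][C@@H:11]([CH:6]=[N:4]2)[CH2:2]1`

`[cH:6]1[cH:11][n:3][n:1][cH:5][n:4]1.[CH2:2]=[CH2:9]>>[CH:6]1=[N:4][C@@H:5]2[N:1]=[N:3][C@H:11]1[CH2:2][CH2:9]2`

The pair shown is made of two reactions of a single class: each time, from left to right as drawn, a Diels-Alder reaction of an azine with an alkene or allene.

One thing differs: the group on C9, tert-butyl in the tert-butyl member, hydrogen in the hydrogen member. Left-hand side, each member: the six-membered azine ring, with N1, N3 and N4 as ring nitrogens and C5, C6 and C11 as ring carbons, plus a separate alkene, C2-C9. Right-hand side: one bicyclic molecule, the two reactants joined. Two bonds are new, C11-C2 and C5-C9, and no pair of atoms loses its bond altogether. C2-C9 drops to a single bond. In the old ring, N3-N1 and C6-N4 rise to double bonds, while C11-N3, N1-C5, C6-C11 and C5-N4 drop to single bonds. C5 and C11 are now bridgeheads, linked by three bridges of two atoms each: N1 and N3, N4 and C6, C9 and C2. The varied group sits directly on an atom whose bonds change, on both sides: C9 is the alkene carbon on the left, and on the right it is the carbon of the new bond C5-C9.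

What is compared throughout is the reaction energy at B3LYP-D3(BJ)/def2-SVP in the gas phase; lower means more negative or less positive, and a lower member is named only where the two differ by more than 1.0 kcal/mol; a reaction energy is, for both members, the difference between the separate, relaxed molecules of the two sides, left-hand side subtracted from right-hand side; neither kind of energy has structures of its own: structures and harmonic frequencies are those of B3LYP-D3(BJ)/def2-SVP; a molecule's zero-point-corrected energy takes in, beside the electronic energy, the energy that its harmonic vibrations keep at absolute zero. The reaction energies in electronic energy are -15.5 kcal/mol (the tert-butyl member) and -18.0 kcal/mol (the hydrogen member); the two differ by 2.5 kcal/mol, with the hydrogen member the lower. In the zero-point-corrected energy, -11.1 kcal/mol is computed as the reaction energy of the tert-butyl member, -13.0 kcal/mol as that of the hydrogen member: a difference of 1.9 kcal/mol, and the hydrogen member lies lower. The difference, the hydrogen member's reaction energy less the tert-butyl member's, is what a formal exchange would cost or give: the hydrogen member's reaction forwards together with the tert-butyl member's backwards. The shifts from electronic energy to the zero-point-corrected energy are +4.4 kcal/mol (the tert-butyl member) and +5.0 kcal/mol (the hydrogen member); with its sign, the difference is -2.5 kcal/mol before and -1.9 kcal/mol after the change, 0.6 kcal/mol apart. The count for this class covers 319 pairs built from 277 reactions: by size, reaction energies shift by 4.3 kcal/mol in the median and differences change by 0.3 kcal/mol; eight in ten differences change by no more than 0.6 kcal/mol; 233 pairs can be ranked in electronic energy, and in the zero-point-corrected energy the ranking is unchanged in 214, reversed in none and lost, as too close, in 19; this pair is one of the pairs counted for the class. Given a further pair from this class, the difference in electronic energy is kept as the estimate in the zero-point-corrected energy, with 0.6 kcal/mol either way covering eight cases out of ten; the ranking is kept in 214 of 233 ranked pairs; for a single reaction energy the median shift is 4.3 kcal/mol: at least twice a difference's 0.3 kcal/mol; the 0.6 kcal/mol reflects how the differences scatter, not how accurate the harmonic treatment is. This pair: a change of 0.6 kcal/mol in the difference, within the 0.6 kcal/mol that covers eight pairs in ten; and the hydrogen member keeps the lower reaction energy from electronic energy to the zero-point-corrected energy.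

How often such an estimate holds was counted on some computed cases of the class; for further cases it may hold less often.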